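`O=[c:1]1[o:9][c:3](-c2ccc(-c3cc(F)cc(F)c3)o2)[n:2][s:5]1>>O=[C:1]=[O:9].Fc1cc(F)cc(-c2ccc([C:3]#[N+:2][S-:5])o2)c1`

`C[Si](C)(C)Cc1ccc(-[c:3]2[n:2][s:5][c:1](=O)[o:9]2)o1>>C[Si](C)(C)Cc1ccc([C:3]#[N+:2][S-:5])o1.O=[C:1]=[O:9]`

The two reactions drawn here belong to one class: read from left to right, each is a loss of carbon dioxide from a 1,3,4-oxathiazol-2-one to a nitrile sulfide.

What stays the same in both reactions is the working end of the molecule. Each starting material has a five-membered ring made of two carbons, an oxygen, a nitrogen and a sulfur, with a furan ring attached. Going round the reacting ring, the order is C1, O9, C3, N2, S5, and back to C1. C1 is the carbonyl carbon and carries an oxygen outside the ring; C3 carries the furan. Two ring bonds break, C3-O9 and S5-C1, and no new bond forms between atoms that were apart. The ring opens into two fragments. C1 leaves with O9 and the carbonyl oxygen as carbon dioxide, and C1-O9 rises to a double bond. C3, N2 and S5 stay joined in a chain. C3-N2 is drawn as a triple bond in this product, with a positive charge on N2 and a negative charge on S5. This fragment is the nitrile sulfide, and it keeps the furan on C3.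

The one group that changes sits on the furan. The 3,5-difluorophenyl member has a benzene ring there, with fluorine on the two carbons meta to the furan link. The (trimethylsilyl)methyl member has a methylene carbon there, bonded to a silicon that bears three methyl groups. In each member the group stands on the furan carbon next to the furan oxygen, across the ring from the carbon bonded to C3. It is further off: on no reacting atom and next to none.

Two barriers that lie 1.0 kcal/mol or less apart count as too close to call; the two barriers have the same kind of zero: the reactant at its lowest located minimum; the numbers compared are barriers at B3LYP-D3(BJ)/def2-SVP in the gas phase; both kinds of energy are computed on one set of geometries, optimised at B3LYP-D3(BJ)/def2-SVP, with the harmonic frequencies from there; 298.15 K and 1 atm, ideal gas, are the conditions of the free energies. In electronic energy one finds a barrier of 35.4 kcal/mol for the 3,5-difluorophenyl member and of 32.5 kcal/mol for the (trimethylsilyl)methyl member: the two lie 2.9 kcal/mol apart, and the (trimethylsilyl)methyl member has the lower barrier. In free energy the barrier is 31.4 kcal/mol for the 3,5-difluorophenyl member and 30.1 kcal/mol for the (trimethylsilyl)methyl member; the (trimethylsilyl)methyl member's is the lower by 1.3 kcal/mol. From electronic energy to free energy the 3,5-difluorophenyl member's barrier moves by -4.0 kcal/mol and the (trimethylsilyl)methyl member's by -2.4 kcal/mol; the gap between the two, counted as the (trimethylsilyl)methyl member's barrier less the 3,5-difluorophenyl member's, changes from -2.9 kcal/mol to -1.3 kcal/mol, by 1.6 kcal/mol. With 189 pairs of 157 reactions of this class counted, a barrier's move has a median size of 3.3 kcal/mol, a gap's move one of 0.2 kcal/mol, and eight of ten gaps move by no more than 0.5 kcal/mol; where the gap is called in electronic energy, in 73 pairs, the order holds in free energy in 64, turns in none and is too close to call in 9; the count takes in this pair too. As for a further pair of this class, the gap in free energy is estimated as the gap in electronic energy, plus or minus 0.5 kcal/mol in eight cases of ten; against a gap's 0.2 kcal/mol, a barrier's own median move is 3.3 kcal/mol: twice as much or more; the 0.5 kcal/mol comes from the spread of the gaps' moves and says nothing of the error of the harmonic treatment. Here the gap moves by 1.6 kcal/mol, which is beyond the allowance of 0.5 kcal/mol; the order of the two holds, with the (trimethylsilyl)methyl member the lower in electronic energy as in free energy.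

How often such an estimate holds was counted on some computed cases of the class; for further cases it may hold less often.

The electronic barriers are better taken from ωB97M-V/def2-TZVP, which on the same geometries gives 43.9 kcal/mol for the 3,5-difluorophenyl member and 39.5 kcal/mol for the (trimethylsilyl)methyl member.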